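Look first at what stays the same on both sides of each step: every atom, every bond and every ring, with the start and the end drawn alike. In each the step is a biaryl-type turn through the plane. What separates the ends is the sense of the turn about the marked bond, and you can follow that turn with your eye on the drawing. A neural network potential named OrbMol v2 produced energies and coordinates.

Take molecule A: `n12c[c:4](C)[c:3](-[c:5]3[cH:1]cc(c[c:2]3[CH3:7])OC)[n:6]c1c(C)nc2C(CC)CC`. A benzene ring carrying a methoxy group joins through C5-C3 to the pyrimidine half of a fused imidazole and pyrimidine system. The imidazole half holds a methyl group and a carbon bearing a pair of ethyl groups. What flanks the moving bond? Next to the axis of molecule A, C2 bears a methyl group, C1 bears a hydrogen, C4 bears a methyl group and N6 is bare. And what meets what as the rings pass? At the transition state C2 of molecule A faces N6 and C1 faces C4. Before the turn the twist about C5-C3 of molecule A is about 65°, at the saddle point 0°, after the turn about 65°. Where C2 of molecule A passes N6, the nearest approach is H7···N6 at 2.46 Å.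

Now take molecule B: `c1c(OC)c(OC)cc(N[C@H:10]([c:9]2nn[n:12][n:14]2-[c:15]2[c:11]([CH3:8])ccc[c:16]2C)c2coc3c(c2=O)cccc3)c1`. A tetrazole ring sits on a benzene ring through N14-C15. The tetrazole also holds C10, and C10 carries a hydrogen, a chromone ring system and an amino link to a dimethoxybenzene ring. Which groups line this bond? Next to the axis of molecule B, C16 bears a methyl group, C11 bears a methyl group, C9 bears a branched alkyl carbon and N12 is bare. Going through the plane brings C9 of molecule B past C11 and N12 past C16. The twist about N14-C15 of molecule B reads 4° at the saddle point, against about 75° before the turn and about 80° after the turn. C10-C9 of molecule B turns as well on the way. On the edge where C9 of molecule B faces C11, the closest contact at the transition state is H10···H8 at 1.92 Å.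

Last comes molecule C: `O1CCC(CC1)Oc1ccc(CNC(=O)N[c:22]2[c:19]([o:21]nc2C)-[c:20]2[c:18](ccc[c:17]2C)[CH3:23])cn1`. A benzene ring joins through C20-C19 to an isoxazole ring, which holds a methyl group on its far side. From C22 a urea chain leads to a pyridine ring, and that pyridine carries a tetrahydropyran ring through an oxygen. Which neighbours stand guard this time? Next to the axis of molecule C, C17 bears a methyl group, C18 bears a methyl group, O21 is bare and C22 bears a nitrogen substituent. At the saddle point C18 of molecule C faces O21 and C17 faces C22. The angle between the two ring planes of molecule C reads 1° in the transition state, against about 60° before the turn and about 65° after the turn. On the edge where C18 of molecule C faces O21, the closest contact at the transition state is H23···O21 at 2.35 Å.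

You have now seen all the edges that must pass each other. How do the barriers rank? The measure is gas-phase electronic energy, from the starting form. The drawings lead you to a saddle point 8.7 kcal/mol above the start for molecule A, and then to a barrier of 13.8 kcal/mol for molecule C. The tetrazole case demands a climb of 29.0 kcal/mol to the saddle point for molecule B. A single starting conformer stands behind each barrier. What about the ends of each step? The end minus the start of molecule A comes to 0.0 kcal/mol, and the two count as level. The end minus the start of molecule B comes to 0.5 kcal/mol, and the two count as level. The potential stands in for ωB97M-V/def2-TZVPD. The end of molecule C lies at 0.1 kcal/mol against the start, which counts as level. One saddle point was computed in each molecule, and more may exist. Now return to the question of rank. The barriers rise in the order molecule A, molecule C, molecule B. Keep all the drawings in view as you read that order. These are different molecules, so a gap in barrier need not come from the axis alone.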